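I start with what is drawn. The reaction as written: `C[O:2][CH2:4][C-:6]=[NH2+:8]>>C[O:2][C:6]([NH2:8])=[CH2:4]`.

On the left, O2 carries a methyl group and sits on C4, so I have a methoxy group on a methylene carbon. Right next to C4 stands C6. C6 has a formal negative charge. It is double-bonded to N8, which has a formal positive charge and two hydrogens. On the right, C6 holds three neighbours: O2, N8 and C4. The formal charges are gone. The methoxy group has moved from C4 to C6, one carbon over. N8 keeps its two hydrogens and C4 keeps its two hydrogens. I see no hydrogen move.

Now I write down the changes. C6-O2 forms. C4-O2 breaks. C6-N8 drops to a single bond. C6-C4 rises to a double bond. O2 is the atom that changes partners. O2, C4 and C6 make a ring of three atoms at the transition state, and C6-N8 lies outside that ring.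

I have questions to settle. How high is the barrier? Where on the path does the transition state lie? Do the bonds change together or one after the other? And what is the energy of the whole reaction?

I fix my terms. Energies are given in electronic energy at B3LYP-D3(BJ)/def2-SVP in the gas phase, unless something else is named, and a barrier is counted from the minimum at the reactant end of the path. For the bonds, charges are IAO charges and bond orders are Wiberg bond orders in the IAO basis.

Now I walk along the path from the reactant end. I keep my eye on O2 and its distances to its two carbons. At 26% of the stretch of the path in which the bonds change the electronic energy at B3LYP-D3(BJ)/def2-SVP in the gas phase is 31.3 kcal/mol above the minimum at the reactant end of the path, with C6-O2 at 1.94 Å (bond order 0.23), C4-O2 at 1.67 Å (0.82).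

Next I go to the top of the climb. The transition state lies at 47% of the stretch of the path in which the bonds change, and judged by how far the bond changes have come, the transition state is central. I take that as settled. How high is that top? The calculation gives a barrier in electronic energy above the minimum at the reactant end of the path at B3LYP-D3(BJ)/def2-SVP in the gas phase that comes to 49.3 kcal/mol. Beside it stands a barrier in electronic energy above the minimum at the reactant end of the path at ωB97M-V/def2-TZVP//B3LYP-D3(BJ)/def2-SVP in the gas phase that comes to 53.2 kcal/mol.

Now the order of events. Along the path the bonds change in one stage. I check each of the two bonds on oxygen. C6-O2 is half changed at 52% of the stretch of the path in which the bonds change, and C4-O2 is half changed at 45% of that stretch.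

I move on toward the product side and look at O2 once more, with C6 and C4 as its two partners. At 98% of the stretch of the path in which the bonds change the electronic energy at B3LYP-D3(BJ)/def2-SVP in the gas phase is 15.5 kcal/mol below the minimum at the reactant end of the path, with C6-O2 at 1.46 Å (bond order 0.91), C4-O2 at 2.25 Å (0.07). At 98% of that stretch the path is not yet at its end: the energy there lies 27.8 kcal/mol above the minimum at the product end of the path. For the whole reaction I have a -43.3 kcal/mol reaction energy in electronic energy between the minima at the two ends of the path at B3LYP-D3(BJ)/def2-SVP in the gas phase.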